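`CCC(=O)[N-:3][N+:2](C)=[CH2:9].c1cc([C:8]#[CH:4])co1>>CCC(=O)[N:3]1[N:2](C)[CH2:9][C:8](c2ccoc2)=[CH:4]1`

`CCC(=O)[N-:3][N+:2](C)=[CH2:9].FC(F)[C:8]#[CH:4]>>CCC(=O)[N:3]1[N:2](C)[CH2:9][C:8](C(F)F)=[CH:4]1`

The two reactions drawn here belong to one class: read from left to right, each is a 1,3-dipolar cycloaddition of an azomethine imine to an alkyne.

One group on the alkyne is the single change between the two structures: the 3-furyl member carries the 3-furyl group on C8, a five-membered ring of four carbons and one oxygen, and the difluoromethyl member carries the difluoromethyl group on C8, one carbon bearing two fluorines and a hydrogen. In both members, C8 is triple-bonded to C4, and C4 bears a hydrogen. The azomethine imine is the same molecule in both members. Its reacting chain runs N3, N2, C9, with a negative charge drawn on N3 and a positive charge on N2. N3 bears a propanoyl group, and N2 bears a methyl group and a double bond to the methylene carbon C9. Two bonds form: C9-C8 and N3-C4. No bond breaks as drawn. C9-N2 drops to a single bond, and C8-C4 drops to a double bond. The changed group sits directly on C8, an atom that takes on a new bond. Each product is a neutral five-membered ring of N3, N2, C9, C8 and C4. In that ring, N3 keeps the propanoyl group, N2 keeps the methyl group, and C9 is a methylene carbon. C8 holds the 3-furyl group in the product of the 3-furyl member and the difluoromethyl group in the product of the difluoromethyl member.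

The kind of energy and the level stay the same throughout: electronic energy, at B3LYP-D3(BJ)/def2-SVP; no structure is optimised anew in the solvent model: the geometries are the gas-phase ones; a gap is called only where it is larger than 1.0 kcal/mol; a barrier means, for both members, the height above the separated molecules.

For the 3-furyl member the barrier in the gas phase is 9.6 kcal/mol, for the difluoromethyl member it is 4.2 kcal/mol; the difluoromethyl member's is the lower by 5.4 kcal/mol.

The barriers in a conductor-like polarizable continuum model of toluene are 11.0 kcal/mol for the 3-furyl member and 5.6 kcal/mol for the difluoromethyl member, a gap of 5.4 kcal/mol with the difluoromethyl member as the lower.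

From the gas phase to the conductor-like model of toluene the 3-furyl member's barrier moves by +1.4 kcal/mol and the difluoromethyl member's by +1.4 kcal/mol; the gap, the difluoromethyl member's barrier less the 3-furyl member's, stays at -5.4 kcal/mol: unchanged to the tenth.

Among 150 counted pairs that 171 reactions of the class form, the median size of a barrier's move is 1.8 kcal/mol, that of a gap's move 0.3 kcal/mol; 0.7 kcal/mol or less is the move of eight gaps in ten; of the 104 pairs whose gap is called in the gas phase, the order in the conductor-like model of toluene is the same in 92, the reverse in none and too close to call in 12; this pair is among those counted.

Where a further pair of the class comes in, the gap in the gas phase stands for the gap in the conductor-like model of toluene, give or take 0.7 kcal/mol in eight cases of ten; the barriers themselves move at least twice as far: 1.8 kcal/mol in the median against 0.3 kcal/mol; how true the continuum model is lies outside these numbers.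

This pair's gap moves by 0.0 kcal/mol, within the allowance of 0.7 kcal/mol; and the order stands: the lower barrier is the difluoromethyl member's in the gas phase and in the conductor-like model of toluene.

How often such an estimate holds was counted on some computed cases of the class; for further cases it may hold less often.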